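Let me read the structures before anything else. The methoxymethyl member is `C1CC[CH:2]=[N+:5]([O-:9])C1.COC[C:7]#[C:4]C>>COC[C:7]1=[C:4](C)[C@H:2]2CCCC[N:5]2[O:9]1`. The ethyl member is `C1CC[CH:2]=[N+:5]([O-:9])C1.CC[C:7]#[C:4]C>>CC[C:7]1=[C:4](C)[C@@H:2]2CCCC[N:5]2[O:9]1`. The nitrone `[O-:9][N+:5]1=[CH:2]CCCC1` is the partner in both. In it, C2 is the ring carbon double-bonded to N5, and N5 carries O9. The triple bond of the alkyne runs between C4 and C7. C4 carries a methyl group. C7 carries the group that varies. C2-C4 forms. O9-C7 forms. C2-N5 drops to a single bond, and C4-C7 drops to a double bond. The product holds a new five-membered ring of C2, C4, C7, O9 and N5. So the varied group sits directly on an atom that gains a bond. In the methoxymethyl group, an oxygen stands one carbon away from C7. In the ethyl group, a carbon stands in that position.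

What should this swap do to the barrier? The forecaster reasoned that the two groups have nearly the same size. It concluded that any difference would be electronic. The forecaster expected the ethyl group to do little to the alkyne. It reasoned that the methoxymethyl oxygen would pull electron density out of the triple bond. That pull should lower the acceptor orbital of the alkyne. The forecaster assumed that the nitrone would react mainly by donating into the alkyne. It expected the pull to strengthen that donation and give the methoxymethyl member the lower barrier. The gap should stay small, since the effect would have to pass through one saturated carbon.

Energies are given in electronic energy at ωB97M-V/def2-TZVP//B3LYP-D3(BJ)/def2-SVP in the gas phase and a barrier is counted from the separated molecules, unless something else is named. Now the direction of the effect: the blind forecast that the methoxymethyl member would have the lower barrier holds: the barrier in electronic energy above the separated molecules at ωB97M-V/def2-TZVP//B3LYP-D3(BJ)/def2-SVP in the gas phase for the ethyl member, 12.0 kcal/mol, is higher than that for the methoxymethyl member, 10.1 kcal/mol. The blind forecast of 1.2 kcal/mol for the gap by which the methoxymethyl member would lie below the other, both barriers taken in electronic energy above the separated molecules at ωB97M-V/def2-TZVP//B3LYP-D3(BJ)/def2-SVP in the gas phase, came out 0.7 kcal/mol too small, which counts as a hit. In the calculation, the barrier in electronic energy above the separated molecules at ωB97M-V/def2-TZVP//B3LYP-D3(BJ)/def2-SVP in the gas phase of the methoxymethyl member lies 1.9 kcal/mol below that of the ethyl member.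

I turn to the transition states. The varied group stands on C7. The bond to ask about next is O9-C7, and then C2-C4 on the methyl-bearing carbon. Bond orders are Wiberg bond orders in the IAO basis, at B3LYP-D3(BJ)/def2-SVP. The two members are about the same in the mean share of their change in bond order that the two forming bonds have made, the share of its change in bond order that C2-C4 has made, the share of its change in bond order that O9-C7 has made and the synchronicity, all at the transition state. C2-C4 and O9-C7 are about equally far along at the transition state of the ethyl member. How far along the path does each member stand at that point? The transition state is early in both members.

Where does the step end? The reaction energy in electronic energy between the separate, relaxed molecules of the two sides at ωB97M-V/def2-TZVP//B3LYP-D3(BJ)/def2-SVP in the gas phase for the methoxymethyl member, -49.5 kcal/mol, is lower than that for the ethyl member, -47.5 kcal/mol.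

I go back once more to the barriers, now from the geometry calculation. The barrier in electronic energy above the separated molecules at B3LYP-D3(BJ)/def2-SVP in the gas phase for the ethyl member, 7.2 kcal/mol, is higher than that for the methoxymethyl member, 5.2 kcal/mol.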